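`CS[C:1](=[S:4])[O:5][c:3]1ccc(C(C)C)cc1`

A: The bonds at stake are C3-O5 and C3-S4, in `CS[C:1](=[S:4])[O:5][c:3]1ccc(C(C)C)cc1>>CS[C:1]([S:4][c:3]1ccc(C(C)C)cc1)=[O:5]`. C3-O5 breaks and C3-S4 forms. In the same step C1-S4 drops to a single bond and O5-C1 rises to a double bond. As drawn, from left to right, this step is a 1,3 shift of an aryl group from oxygen to sulfur in O-aryl thiono compounds.

B: What sits on the reacting atoms?

A: C1 carries the methylsulfanyl group as well as O5 and S4. C3 is a ring carbon, with an isopropyl group para to it.

B: The ring carbon has to pass from O5 to S4. How far from C3 do these two atoms stand at the transition state, and does the path hold an intermediate?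

A: The optimised saddle point shows lengths of 2.33 Å for C3-S4 and 1.88 Å for C3-O5 at the transition state. For comparison, the calculation has a C3-O5 distance of 1.40 Å at the reactant end of the path and a C3-S4 distance of 1.78 Å at the product end of the path. The path has a single stage.

B: How far has each bond come, and where between reactant and product does the saddle point lie?

A: By bond order is meant the Wiberg bond order in the IAO basis, by charge the IAO charge, at B3LYP-D3(BJ)/def2-SVP. C3-S4 has covered 50% of the way to its product bond order at the transition state, and C3-O5 has covered 56% of the way to its product bond order. On average the two forming and breaking bonds stand at 53% of their change in bond order, and the transition state is central. The calculation also reports a synchronicity of 0.94 at the transition state.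

B: What about the two bonds on C1?

A: There the computed structure has O5-C1 with a bond order of 1.43 at the transition state and C1-S4 with a bond order of 1.33.

B: And the charge? What happens on the two heteroatoms and on the ring carbon?

A: The calculation has O5 with a charge of -0.29 e at the reactant end of the path and S4 with a charge of -0.15 e. Moving on to the saddle point, it has O5 with a charge of -0.38 e at the transition state and S4 with a charge of -0.06 e. For the ring carbon, the pair is C3 with a charge of 0.19 e at the reactant end of the path, then C3 with a charge of 0.16 e at the transition state.

B: How high is the barrier, then, and where does the step end?

A: For that we need energies: unless something else is named, an energy here is a free energy (low modes after Grimme, 1 M) at ωB97M-V/def2-TZVP on geometries from B3LYP-D3(BJ)/def2-SVP in the gas phase and a barrier is counted from the minimum at the reactant end of the path. The climb comes out as a 41.3 kcal/mol barrier at ωB97M-V/def2-TZVP//B3LYP-D3(BJ)/def2-SVP in the gas phase, in free energy (low modes after Grimme, 1 M), above the minimum at the reactant end of the path. The step ends with a reaction energy of -15.5 kcal/mol at ωB97M-V/def2-TZVP//B3LYP-D3(BJ)/def2-SVP in the gas phase, in free energy (low modes after Grimme, 1 M), between the minima at the two ends of the path.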